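Let us start with what sits on the reacting atoms in `Br[C:4]#[N+:1][O-:8].COB(OC)/[CH:5]=[CH:6]/C>>COB(OC)[C@H:5]1[C:4](Br)=[N:1][O:8][C@@H:6]1C`. C4 carries a bromine and is bonded to N1, which carries O8. On the other partner, C5 carries the boron with its two methoxy groups, and C6 carries a methyl group. Bonds C4-C5 and O8-C6 form, C4-N1 drops to a double bond, and C5-C6 drops to a single bond. The ring of the product has five atoms: C4, N1, O8, C6 and C5.

As drawn, from left to right, this step is a 1,3-dipolar cycloaddition of a nitrile oxide to an alkene.

The forecaster expected a strongly downhill step, with two pi bonds traded for two sigma bonds. The forecaster expected the bromine on C4 to help the barrier by narrowing the frontier orbital gap. It reasoned that the empty orbital on boron should help too. The forecaster assumed that substituents on both alkene carbons would cost a little. The forecaster concluded that the barrier should come from a balance of these effects.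

Now we need an agreed way of counting: unless something else is named, an energy here is an electronic energy at ωB97M-V/def2-TZVP on geometries from B3LYP-D3(BJ)/def2-SVP in the gas phase and a barrier is counted from the separated molecules. For the climb to the saddle point, the calculation gives a barrier of 7.7 kcal/mol at ωB97M-V/def2-TZVP//B3LYP-D3(BJ)/def2-SVP in the gas phase, in electronic energy, above the separated molecules. The blind forecast of 12.5 kcal/mol for the barrier in electronic energy above the separated molecules at ωB97M-V/def2-TZVP//B3LYP-D3(BJ)/def2-SVP in the gas phase came out 4.8 kcal/mol too high.

We can now walk through the kinds of energy on the same saddle point. The first correction brings us to a barrier of 8.3 kcal/mol at ωB97M-V/def2-TZVP//B3LYP-D3(BJ)/def2-SVP in the gas phase, in electronic energy with zero-point energy, above the separated molecules. The enthalpy of activation is the heat content of the saddle point minus that of the starting molecules, with zero-point energy and thermal motion included. That quantity stands at a barrier of 7.6 kcal/mol at ωB97M-V/def2-TZVP//B3LYP-D3(BJ)/def2-SVP in the gas phase, in enthalpy, above the separated molecules.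

Free energy is our next stop. At B3LYP-D3(BJ)/def2-SVP in the gas phase, free energy (harmonic, 1 atm) in place of electronic energy raises the barrier, counted from the separated molecules, by 13.1 kcal/mol. The value we carry forward is a barrier of 20.8 kcal/mol at ωB97M-V/def2-TZVP//B3LYP-D3(BJ)/def2-SVP in the gas phase, in free energy (harmonic, 1 atm), above the separated molecules. A new treatment of the vibrations brings us to a barrier of 21.0 kcal/mol at ωB97M-V/def2-TZVP//B3LYP-D3(BJ)/def2-SVP in the gas phase, in free energy (low modes after Grimme, 1 atm), above the separated molecules. With the standard state changed as well, we arrive at a barrier of 19.1 kcal/mol at ωB97M-V/def2-TZVP//B3LYP-D3(BJ)/def2-SVP in the gas phase, in free energy (low modes after Grimme, 1 M), above the separated molecules.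

Up to here, every count has begun at the separated molecules. The two partners also form a complex, and that gives us a second starting point. Counting from there, we find a barrier of 13.0 kcal/mol at ωB97M-V/def2-TZVP//B3LYP-D3(BJ)/def2-SVP in the gas phase, in electronic energy, above the complex of the two partners. The free-energy count from that zero comes to a barrier of 14.5 kcal/mol at ωB97M-V/def2-TZVP//B3LYP-D3(BJ)/def2-SVP in the gas phase, in free energy (low modes after Grimme, 1 M), above the complex of the two partners.

Where does the step lead? We find a -58.2 kcal/mol reaction energy at ωB97M-V/def2-TZVP//B3LYP-D3(BJ)/def2-SVP in the gas phase, in electronic energy, between the separate, relaxed molecules of the two sides. The blind forecast of -46.0 kcal/mol for the reaction energy in electronic energy between the separate, relaxed molecules of the two sides at ωB97M-V/def2-TZVP//B3LYP-D3(BJ)/def2-SVP in the gas phase came out 12.2 kcal/mol too high. The path itself has a -52.9 kcal/mol reaction energy at ωB97M-V/def2-TZVP//B3LYP-D3(BJ)/def2-SVP in the gas phase, in electronic energy, between the minima at the two ends of the path. The geometry level gives a -44.0 kcal/mol reaction energy at B3LYP-D3(BJ)/def2-SVP in the gas phase, in electronic energy, between the minima at the two ends of the path.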